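`C/[C:7]([CH3:3])=[C:1](\C1CC1)[CH:2]=[O:5]`

Start with what you can read off the drawing. C1 carries a cyclopropyl ring and the aldehyde carbon C2, and C2 holds O5 as its carbonyl oxygen. C7, the other alkene carbon, bears two methyl groups. One of them is C3, with H3 among its hydrogens. Trace the atoms from C3 to O5 and you pass through C7, C1 and C2.

Here is the step as drawn: `C/[C:7]([CH3:3])=[C:1](\C1CC1)[CH:2]=[O:5]>>C[C:7](=[CH2:3])/[C:1](C1CC1)=[CH:2]\[OH:5]`.

As drawn, from left to right, this step is a [1,5] sigmatropic shift of hydrogen from a methyl group, cis to the carbonyl group, to the oxygen of an enone or enal, giving a dienol.

What has to change? H3-O5 forms and H3-C3 breaks. C3-C7 rises to a double bond, C7-C1 drops to a single bond, C1-C2 rises to a double bond, and C2-O5 drops to a single bond. Keep your eye on H3, the one atom that changes partner. No bond of the cyclopropyl ring is drawn as changing.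

What would you say from the structures alone? One would expect a single event, with one transition state and no intermediate. The forecaster reasoned that H3-C3 and H3-O5 would change together. It reasoned that H3 would sit roughly midway between C3 and O5 at the transition state, so it judged the position central. The forecaster reasoned that H3 would have to cross between C3 and O5 across the chain from C7 to C2, and it expected the barrier to come from that crossing. It assumed that the cyclopropyl group and the second methyl group on C7 would stay spectators.

Now walk the path with me, and fix the terms of the count: what follows is electronic energy at B3LYP-D3(BJ)/def2-SVP in the gas phase, with each barrier counted from the minimum at the reactant end of the path, wherever nothing else is named. Charges are IAO charges and bond orders are Wiberg bond orders in the IAO basis.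

Take H3 and its two neighbours, C3 and O5: once 9% of the stretch of the path in which the bonds change lies behind, the electronic energy at B3LYP-D3(BJ)/def2-SVP in the gas phase has come to 11.4 kcal/mol above the minimum at the reactant end of the path; H3-O5 measures 1.78 Å (bond order 0.06), H3-C3 measures 1.10 Å (0.86).

Where does the transition state lie? The transition state is reached at 44% of the stretch of the path in which the bonds change. The blind forecast that the transition state would be central holds: early or late is judged here by the bond orders: on average the two forming and breaking bonds have come 52% of their way at the transition state (early under 40%, late over 60%), which makes it central; the place on the way, in per cent of the stretch, is a second measure.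

And the sequence of the two changes at H3? At the transition state, H3-C3 and H3-O5 are about equally far along. H3-O5 has made half of its change by 44% of the stretch of the path in which the bonds change, and H3-C3 has made half of its change by 42% of that stretch. The blind forecast that the two bonds would change together along the path is left without a verdict here.

How high is the pass? The calculation gives a 30.3 kcal/mol barrier above the minimum at the reactant end of the path, in electronic energy at ωB97M-V/def2-TZVP//B3LYP-D3(BJ)/def2-SVP in the gas phase. The path's own profile has a 26.9 kcal/mol barrier above the minimum at the reactant end of the path, in electronic energy at B3LYP-D3(BJ)/def2-SVP in the gas phase. The blind forecast of 38.0 kcal/mol for the barrier in electronic energy above the minimum at the reactant end of the path at B3LYP-D3(BJ)/def2-SVP in the gas phase was 11.1 kcal/mol too high.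

As for the shape of the whole profile, the blind forecast that the path would run in one stage holds: along the path the bonds change in one stage.

Return to H3 and O5: once 99% of the stretch of the path in which the bonds change lies behind, the electronic energy at B3LYP-D3(BJ)/def2-SVP in the gas phase has come to 13.1 kcal/mol above the minimum at the reactant end of the path; H3-O5 measures 0.98 Å (bond order 0.77), H3-C3 measures 1.90 Å (0.07).

At 99% of that stretch the path is not yet at its end: the energy there lies 3.7 kcal/mol above the minimum at the product end of the path.

The calculation finds a reaction energy that comes to 9.4 kcal/mol between the minima at the two ends of the path, in electronic energy at B3LYP-D3(BJ)/def2-SVP in the gas phase.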